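The bonds to be made and broken are read from the atom labels of this drawing: `COC(OC)/C(C)=[C:1]1\[CH2:5][C:4](=O)[O:3]1>>COC(OC)C(C)=[C:1]=[O:3].O=[C:4]=[CH2:5]`. As drawn, from left to right, this step is a [2+2] cycloreversion of a 4-alkylidene beta-lactone to two ketenes. Two bonds break, C5-C1 and C4-O3. The reactant is one molecule with a four-membered ring of C1, C5, C4 and O3, and those two bonds stand on opposite sides of it. On the product side no pair of atoms is joined that was unjoined in the reactant; what is new lies in the other two sides of the ring, where C5-C4 rises to a double bond and O3-C1 rises to a double bond. The product side holds two separate molecules. One contains C4 and C5: it is the unsubstituted ketene, with C5 as its methylene end, carrying two hydrogens, and C4 as its middle carbon, bearing the carbonyl oxygen of the lactone. The other contains C1 and O3, with O3 as its oxygen end and C1 as its middle carbon. In the reactant a double bond outside the ring runs from C1 to a carbon bearing a methyl group and a dimethoxymethyl group, and that carbon is the substituted end of this second ketene. Geometries, harmonic frequencies and energies are all computed at B3LYP-D3(BJ)/def2-SVP in the gas phase; for both reaction energies the reactant side's energy is taken off the product side's: a difference between the separate, relaxed molecules of the two sides; in this class one molecule becomes two; free energies are for ideal gases at 298.15 K, each species at 1 atm. This step's reaction energy: 30.1 kcal/mol in electronic energy, 13.1 kcal/mol in free energy; the correction is -17.0 kcal/mol. The entropy term alone comes to -13.6 kcal/mol: two molecules move and turn freely where one did, and what was vibration is now free motion; beside the entropy term stands -3.4 kcal/mol of zero-point energy and thermal enthalpy. Over 8,144 computed steps of every class in which one molecule becomes two (up to 24 non-hydrogen atoms), the median correction is -15.1 kcal/mol, four in five from -17.1 kcal/mol to -13.3 kcal/mol; so a step of no known class is estimated by its electronic reaction energy less 15.1 kcal/mol, with 2.0 kcal/mol as the margin. That margin comes from the steps counted, most of which lose a small molecule, and does not hold for every class: many steps that split a molecule take off about 18 kcal/mol. Within the class, over 54 counted steps, the correction has its median at -17.2 kcal/mol; -17.7 kcal/mol to -16.9 kcal/mol holds four of five; the step told here stands inside that range. With the class known, take 17.2 kcal/mol off a further step's electronic reaction energy to get the one in free energy, with a margin of 0.5 kcal/mol, that range's farthest reach from its median; a margin here is on the correction alone, not on the reaction energy's own accuracy. On this step, by the count of molecules alone, 30.1 kcal/mol less 15.1 kcal/mol gives 15.0 kcal/mol, 1.9 kcal/mol from the computed 13.1 kcal/mol: inside the count's margin of 2.0 kcal/mol. By the class's rule the estimate is 30.1 kcal/mol less 17.2 kcal/mol, or 12.9 kcal/mol: a gap of 0.2 kcal/mol to the computed 13.1 kcal/mol, inside that rule's margin of 0.5 kcal/mol; of the two the class's rule lands nearer.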